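`[CH2:7]=[N+:6]=[N-:1].CO[C:4](C)=[CH2:9]>>CO[C@:4]1(C)[N:1]=[N:6][CH2:7][CH2:9]1`

`[CH2:7]=[N+:6]=[N-:1].C[C:4]([N+](=O)[O-])=[CH2:9]>>C[C@@:4]1([N+](=O)[O-])[N:1]=[N:6][CH2:7][CH2:9]1`

Taken from left to right as drawn, the one reaction is a 1,3-dipolar cycloaddition of a diazo compound to an alkene and so is the other.

The methoxy member carries a methoxy group where the nitro member carries a nitro group, and the two drawings differ in nothing else. On the left-hand side of each reaction stand two molecules: the diazo compound, with the chain C7, N6, N1, and an alkene whose double bond joins C4 to the methylene carbon C9. On the right-hand side stands one molecule, with a ring of five atoms: N1, N6, C7, C9 and C4. That ring holds two new bonds, C7-C9 and N1-C4. C7-N6 drops to a single bond, and C9-C4 drops to a single bond. The formal charges on N6 and N1 are gone. The changed group sits directly on C4, an atom whose bonds change: an alkene carbon on the left-hand side, a ring carbon bonded to N1 on the right-hand side.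

Right-hand side less left-hand side, taken between the separate, relaxed molecules of the two sides: that is either member's reaction energy; reaction energies are ranked with their signs, the more negative being the lower, and not ranked at 1.0 kcal/mol or less apart; the structures of reactants and products were optimised once, at B3LYP-D3(BJ)/def2-SVP, and both levels use them; the reaction energies compared are electronic ones, for the gas phase. At B3LYP/def2-SVP the reaction energy of the methoxy member is -24.6 kcal/mol and that of the nitro member -27.8 kcal/mol: the nitro member is lower in reaction energy by 3.2 kcal/mol. At B3LYP-D3(BJ)/def2-SVP, -30.1 kcal/mol is computed as the reaction energy of the methoxy member, -33.6 kcal/mol as that of the nitro member; the difference comes to 3.5 kcal/mol, and the lower value belongs to the nitro member. Run the nitro member's reaction forwards and the methoxy member's backwards, on paper: the energy of that exchange is the nitro member's reaction energy less the methoxy member's. The methoxy member's reaction energy shifts by -5.5 kcal/mol between B3LYP/def2-SVP and B3LYP-D3(BJ)/def2-SVP; the nitro member's shifts by -5.8 kcal/mol; with its sign, the difference is -3.2 kcal/mol before and -3.5 kcal/mol after the change, 0.3 kcal/mol apart. For 132 pairs from 150 reactions of the class, a pair's difference changes by a median of 0.5 kcal/mol, against 6.6 kcal/mol for a reaction energy alone, both as sizes; in eight pairs out of ten the change is 1.1 kcal/mol or less; a lower member is named at B3LYP/def2-SVP in 91 pairs; at B3LYP-D3(BJ)/def2-SVP that member stays lower in 80, gives way in none, and the call is too close in 11; this pair is part of that count. Given a further pair from this class, the difference at B3LYP-D3(BJ)/def2-SVP can be put equal to the one at B3LYP/def2-SVP, a rule that is off by 1.1 kcal/mol or less eight times out of ten; the lower member stays the lower in 80 of 91 pairs that can be ranked; single reaction energies are shifted at least twice as much, 6.6 kcal/mol against 0.5 kcal/mol in the median; the counts compare one setting with the other and give no verdict on either level. This pair's own difference changes by 0.3 kcal/mol between the two settings, within the rule's 1.1 kcal/mol; at B3LYP/def2-SVP as at B3LYP-D3(BJ)/def2-SVP, the lower reaction energy belongs to the nitro member.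

How often such an estimate holds was counted on some computed cases of the class; for further cases it may hold less often.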